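In the reactant `CN(C)[C:4]([O:6][C@H:1](C1CC1)[CH:2]=[CH2:8])=[CH2:7]` the oxygen O6 links two unsaturated fragments. On one side stands C4, which carries a dimethylamino group and a double bond to the terminal methylene C7. On the other side stands C1, a stereocentre that bears a cyclopropyl ring and a vinyl group made up of C2 and the terminal methylene C8. The product `CN(C)[C:4](=[O:6])[CH2:7][CH2:8]/[CH:2]=[CH:1]/C1CC1` is a dimethylamide in which the cyclopropyl ring sits on a double bond. Comparing the two drawings gives the list of changes. C7-C8 forms and O6-C1 breaks. C4-O6 rises to a double bond, as does C1-C2. C7-C4 drops to a single bond, and so does C2-C8. The six reacting atoms form a ring at the transition state, and the calculation finds it in a chair shape.

A forecast made from the structures alone addressed four questions. The forecaster reasoned that the amino group on C4 pushes electron density toward C7 and into the breaking carbon-oxygen bond, so that the release of O6 from C1 should run before the closure between C7 and C8. The forecaster thought that the cyclopropyl group would give some support to positive character developing on C1. The forecaster argued that the amide carbonyl would be very stable, so that the step should release much energy and the transition state should lie toward the reactant side. Starting from the unsubstituted parent ether, the forecaster expected the amino group to take several units off the barrier. The forecaster pictured a single saddle with no intermediate, and it reasoned that the bond changes would therefore come in one stage.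

Two conventions are needed to follow the computed path: by bond order is meant the Wiberg bond order in the IAO basis, and barriers are counted from the minimum at the reactant end of the path; unless something else is named they are given in electronic energy, in the gas phase, at B3LYP-D3(BJ)/def2-SVP.

Near the reactant end the quantities to look at are the gap between the two methylene carbons and the state of the bond from oxygen to the stereocentre: 2% into the stretch of the path in which the bonds change, the electronic energy at B3LYP-D3(BJ)/def2-SVP in the gas phase stands at 6.7 kcal/mol above the minimum at the reactant end of the path; C7-C8 is 2.81 Å long (bond order 0.04), O6-C1 is 1.50 Å long (0.84). The next question is where the top of the profile lies, and the calculation answers that the transition state comes at 38% of the stretch of the path in which the bonds change. The climb to that point amounts to a barrier in electronic energy above the minimum at the reactant end of the path at B3LYP-D3(BJ)/def2-SVP in the gas phase that comes to 16.9 kcal/mol. A single-point energy on the same geometries yields a barrier in electronic energy above the minimum at the reactant end of the path at ωB97M-V/def2-TZVP//B3LYP-D3(BJ)/def2-SVP in the gas phase that comes to 23.0 kcal/mol. As to the height, the blind forecast of 22.0 kcal/mol for the barrier in electronic energy above the minimum at the reactant end of the path at B3LYP-D3(BJ)/def2-SVP in the gas phase came out 5.1 kcal/mol too high. The blind forecast that the transition state would be early holds: judged by how far the bond changes have come, the transition state is early.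

Beyond the saddle the same two bonds are worth inspecting again, on the product side of the profile: 74% into the stretch of the path in which the bonds change, the electronic energy at B3LYP-D3(BJ)/def2-SVP in the gas phase stands at 2.0 kcal/mol above the minimum at the reactant end of the path; C7-C8 is 2.02 Å long (bond order 0.72), O6-C1 is 2.22 Å long (0.10).

How are the two principal changes ordered? In the calculation O6-C1 is half changed at 38% of the stretch of the path in which the bonds change, whereas C7-C8 is half changed at 57% of that stretch. Concerning the sequence, the blind forecast that O6-C1 would change before C7-C8 along the path holds: along the path C7-C8 lags behind O6-C1. With regard to the number of stages, the forecast that the path would run in one stage holds: along the path the bonds change in one stage.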